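At the reactant end of the path stand two molecules: a diazo compound with a methylene end, and an alkyne with a fluorophenyl ring on one carbon and a hydrogen on the other. Here is the step as drawn, with labels on the atoms that matter: `[CH2:6]=[N+:5]=[N-:2].Fc1ccc([C:4]#[CH:9])cc1>>Fc1ccc([C:4]2=[CH:9][CH2:6][N:5]=[N:2]2)cc1`.

As drawn, from left to right, this step is a 1,3-dipolar cycloaddition of a diazo compound to an alkyne.

Start with the labels. C6 is the methylene carbon, N5 the central nitrogen and N2 the terminal nitrogen of the diazo compound. On the alkyne, C4 carries the fluorophenyl ring and C9 carries the hydrogen. Two bonds form, C6-C9 and N2-C4, so the methylene end goes onto the alkyne carbon with the hydrogen and the terminal nitrogen goes onto the alkyne carbon with the aryl ring. That closes a ring of five atoms: C4, C9, C6, N5 and N2. In the drawn ring, C6-N5 drops to a single bond, C9-C4 is a double bond where the alkyne has a triple bond, and N5-N2 is drawn double on both sides. The fluorophenyl ring stays on C4, C9 keeps its hydrogen, and C6 sits in the ring between C9 and N5.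

As someone who makes rings like this, I want three plain things from the calculation: where the hard part of the path lies, how high it is, and in what order the new bonds appear. Two conventions come with the numbers. The level here is B3LYP-D3(BJ)/def2-SVP in the gas phase and the kind of energy electronic energy, save where another is named; a barrier is measured from the complex of the two partners. By bond order is meant the Wiberg bond order in the IAO basis, by charge the IAO charge.

The bonds to watch are C6-C9 and N2-C4. 1% into the stretch of the path in which the bonds change, the electronic energy at B3LYP-D3(BJ)/def2-SVP in the gas phase stands at 10.3 kcal/mol above the complex of the two partners; C6-C9 is 2.57 Å long (bond order 0.07), N2-C4 is 2.74 Å long (0.04).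

Where does the transition state lie? 27% of the stretch of the path in which the bonds change lies before the transition state.

How high does the path reach there? The calculation gives a 17.6 kcal/mol barrier at B3LYP-D3(BJ)/def2-SVP in the gas phase, in electronic energy, above the complex of the two partners. The same saddle point carries a 20.5 kcal/mol barrier at ωB97M-V/def2-TZVP//B3LYP-D3(BJ)/def2-SVP in the gas phase, in electronic energy, above the complex of the two partners.

How far have the two forming bonds come at that point? At the transition state the two forming bonds stand, on average, at 25% of their change in bond order; under 40% counts as early and over 60% as late, so it is early; the per cent of the stretch measures something else, the place on the way.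

Which of C6-C9 and N2-C4 has come further there? C6-C9 is further along than N2-C4 at the transition state.

Do C6-C9 and N2-C4 change together or one after the other? Along the path N2-C4 lags behind C6-C9. Bond by bond, C6-C9 is half changed at 36% of the stretch of the path in which the bonds change, and N2-C4 is half changed at 61% of that stretch. The path runs in one stage.

Now look again at C6-C9 and N2-C4 beyond the saddle point. 51% into the stretch of the path in which the bonds change, the electronic energy at B3LYP-D3(BJ)/def2-SVP in the gas phase stands at 3.7 kcal/mol above the complex of the two partners; C6-C9 is 1.79 Å long (bond order 0.79), N2-C4 is 2.30 Å long (0.44). The path goes on beyond the point at 51% of that stretch: the energy there is still 55.4 kcal/mol above the minimum at the product end of the path. The step as a whole comes to a -51.7 kcal/mol reaction energy at B3LYP-D3(BJ)/def2-SVP in the gas phase, in electronic energy, between the minima at the two ends of the path.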